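I start with what is drawn. The azide is `FC(F)(F)c1ccc([N:7]=[N+:6]=[N-:9])cc1`. N7 is bonded to the benzene ring, and that ring carries a trifluoromethyl group opposite N7. N6 sits in the middle with a formal positive charge. N9 is the open end with a formal negative charge. The alkene is `NC(=O)[CH:1]=[CH2:5]`. C1 bears the primary amide group. C5 is a plain methylene end.

Now the product, `NC(=O)[C@H:1]1[N:9]=[N:6][N:7](c2ccc(C(F)(F)F)cc2)[CH2:5]1`. N7 is joined to C5 there, and N9 is joined to C1. Two new bonds, then: N7-C5 forms and N9-C1 forms. C5-C1 drops to a single bond, and so does N7-N6. The ring as drawn in the product has five members. The amide carbon stays outside it, on C1.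

At the saddle point the reacting atoms form a ring of five atoms, and the amide carbonyl group is s-cis to the reacting C5-C1 double bond. This saddle point and the minima on both sides were optimised at B3LYP-D3(BJ)/def2-SVP. Every other level is a single point on those structures.

I need a convention before any energy: energies are given in electronic energy at B3LYP-D3(BJ)/def2-SVP in the gas phase, unless something else is named, and a barrier is counted from the separated molecules.

What is open? How does the barrier differ when I go from the geometry's own level to each of the other three? And how high is it at each?

I take the shifts one by one. I begin with the level that keeps the basis set. The calculation finds that in electronic energy in the gas phase, the change from B3LYP-D3(BJ)/def2-SVP to PBE0-D3(BJ)/def2-SVP//B3LYP-D3(BJ)/def2-SVP moves the barrier, counted from the separated molecules, by 0.3 kcal/mol, which counts as about the same. Next I turn to the two levels of the other family. Here, in electronic energy in the gas phase, the change from B3LYP-D3(BJ)/def2-SVP to M06-2X/6-31G(d)//B3LYP-D3(BJ)/def2-SVP raises the barrier, counted from the separated molecules, by 3.7 kcal/mol. For the remaining level, in electronic energy in the gas phase, the change from B3LYP-D3(BJ)/def2-SVP to M06-2X/6-311+G(d,p)//B3LYP-D3(BJ)/def2-SVP raises the barrier, counted from the separated molecules, by 5.4 kcal/mol.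

Now the barriers themselves, in the same order. The geometry's own level has a 10.0 kcal/mol barrier in electronic energy above the separated molecules at B3LYP-D3(BJ)/def2-SVP in the gas phase. Next stands a 9.7 kcal/mol barrier in electronic energy above the separated molecules at PBE0-D3(BJ)/def2-SVP//B3LYP-D3(BJ)/def2-SVP in the gas phase. Then comes a 13.7 kcal/mol barrier in electronic energy above the separated molecules at M06-2X/6-31G(d)//B3LYP-D3(BJ)/def2-SVP in the gas phase. The remaining single point yields a 15.4 kcal/mol barrier in electronic energy above the separated molecules at M06-2X/6-311+G(d,p)//B3LYP-D3(BJ)/def2-SVP in the gas phase.

The reaction energies get the same walk. At the start I have a -31.9 kcal/mol reaction energy in electronic energy between the separate, relaxed molecules of the two sides at B3LYP-D3(BJ)/def2-SVP in the gas phase. Then I note a -40.2 kcal/mol reaction energy in electronic energy between the separate, relaxed molecules of the two sides at PBE0-D3(BJ)/def2-SVP//B3LYP-D3(BJ)/def2-SVP in the gas phase. After that I find a -38.1 kcal/mol reaction energy in electronic energy between the separate, relaxed molecules of the two sides at M06-2X/6-31G(d)//B3LYP-D3(BJ)/def2-SVP in the gas phase. I close with a -33.9 kcal/mol reaction energy in electronic energy between the separate, relaxed molecules of the two sides at M06-2X/6-311+G(d,p)//B3LYP-D3(BJ)/def2-SVP in the gas phase.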